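`FC(F)(F)[C:6]#[N+:5][O-:4].C/[CH:9]=[CH:1]/C=O>>C[C@H:9]1[C:6](C(F)(F)F)=[N:5][O:4][C@@H:1]1C=O`

`Fc1ccc([C:6]#[N+:5][O-:4])cc1.C/[CH:9]=[CH:1]/C=O>>C[C@@H:9]1[C:6](c2ccc(F)cc2)=[N:5][O:4][C@H:1]1C=O`

The two reactions drawn here belong to one class: read from left to right, each is a 1,3-dipolar cycloaddition of a nitrile oxide to an alkene.

The group on C6 is the single change between the two drawings: the trifluoromethyl member has a trifluoromethyl group there, and the 4-fluorophenyl member has a benzene ring joined to C6, with a fluorine para to that join. In each member, this group is carried by a nitrile oxide, a straight chain of three atoms, C6, N5 and O4, with C6 triple-bonded to N5, a positive charge on N5 and a negative charge on O4. The partner is crotonaldehyde in both members. Its carbon-carbon double bond runs between C9, which carries a methyl group, and C1, which carries the aldehyde group.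

Both reactions make the same two new bonds: C6-C9 forms and O4-C1 forms. Nothing is drawn as coming fully apart. C9-C1 drops to a single bond, and C6-N5 goes from a triple bond in the drawing to a double bond. The changed group is attached directly to C6, which is a reacting atom and one end of the new C6-C9 bond. The methyl group and the aldehyde group stand on the two alkene carbons and stay intact.

Each product is an isoxazoline, a ring of five atoms running C6, N5, O4, C1, C9. It has a double bond between C6 and N5, and the changed group remains on C6.

Either member's barrier starts from the separated molecules; the energies at both levels rest on the geometries optimised at B3LYP-D3(BJ)/def2-SVP; no lower barrier is named where the two lie within 1.0 kcal/mol; the numbers compared are electronic energies in the gas phase.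

For the trifluoromethyl member the barrier at B3LYP-D3(BJ)/def2-SVP is 6.1 kcal/mol, for the 4-fluorophenyl member it is 8.1 kcal/mol: the two lie 2.0 kcal/mol apart, and the trifluoromethyl member has the lower barrier.

The trifluoromethyl member comes to a barrier of 10.3 kcal/mol at B3LYP-D3(BJ)/def2-TZVP, the 4-fluorophenyl member to one of 11.8 kcal/mol; the gap is 1.5 kcal/mol, and the lower barrier is the trifluoromethyl member's.

The barriers move by +4.2 kcal/mol for the trifluoromethyl member and by +3.7 kcal/mol for the 4-fluorophenyl member between B3LYP-D3(BJ)/def2-SVP and B3LYP-D3(BJ)/def2-TZVP: the gap (the 4-fluorophenyl member's barrier less the trifluoromethyl member's) goes from +2.0 kcal/mol to +1.5 kcal/mol and so moves by 0.5 kcal/mol.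

For the 781 pairs counted in this class, which 884 reactions make up, a gap moves by 0.3 kcal/mol in the median where a barrier moves by 2.8 kcal/mol (sizes alone), and by 0.7 kcal/mol or less in eight pairs of ten; of the 445 pairs whose gap is called at B3LYP-D3(BJ)/def2-SVP, the order at B3LYP-D3(BJ)/def2-TZVP is the same in 378, the reverse in none and too close to call in 67; this pair is one of those counted.

Where a further pair of the class comes in, carry the gap over from B3LYP-D3(BJ)/def2-SVP to B3LYP-D3(BJ)/def2-TZVP unchanged and allow 0.7 kcal/mol, which covers eight cases of ten; the barriers themselves move at least twice as far: 2.8 kcal/mol in the median against 0.3 kcal/mol; these numbers are on the change of level alone, not on how true either level is.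

This pair's gap moves by 0.5 kcal/mol, within the allowance of 0.7 kcal/mol; the trifluoromethyl member has the lower barrier at B3LYP-D3(BJ)/def2-SVP and at B3LYP-D3(BJ)/def2-TZVP alike: the order holds.

How often such an estimate holds was counted on some computed cases of the class; for further cases it may hold less often.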